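In `C/[CH:2]=[C:4](\C(F)F)[O:3][B:9](C)C`, C4 carries O3 and a difluoromethyl group and is double-bonded to C2, which carries a methyl group; O3 bears the boron atom B9 with its two methyl groups. In `C/[CH:2]=[C:4](\C#N)[O:3][B:9](C)C` a cyano group stands on C4 in place of the difluoromethyl group, and the rest of the molecule is unchanged. The partner in both reactions is formaldehyde, `[CH2:5]=[O:8]`, with C5 double-bonded to O8. The step of the difluoromethyl member is drawn as `C/[CH:2]=[C:4](\C(F)F)[O:3][B:9](C)C.[CH2:5]=[O:8]>>C[C@@H:2]([C:4](C(F)F)=[O:3])[CH2:5][O:8][B:9](C)C`. In each member C2-C5 forms, B9-O8 forms and O3-B9 breaks. C2-C4 drops to a single bond, C4-O3 rises to a double bond and O8-C5 drops to a single bond. The reacting atoms form a ring of six atoms, a chair, at the transition state. The varied group stands on C4, which keeps its three neighbours and is bonded directly to C2 and O3, the atoms at which one bond forms and another breaks.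

The forecaster reasoned that the cyano group would pull electron density out of the double bond and leave C2 a poorer nucleophile. The forecaster thought the difluoromethyl group would withdraw only through its two fluorines and should leave C2 more nucleophilic. The forecaster expected the difluoromethyl member to have the lower barrier. It also guessed the size of the gap between the two barriers. Energies are given in electronic energy at ωB97M-V/def2-TZVP//B3LYP-D3(BJ)/def2-SVP in the gas phase, unless something else is named, and a barrier is counted from the separated molecules. On the direction, the blind forecast that the difluoromethyl member would have the lower barrier holds: the barrier in electronic energy above the separated molecules at ωB97M-V/def2-TZVP//B3LYP-D3(BJ)/def2-SVP in the gas phase for the difluoromethyl member, 1.2 kcal/mol, is lower than that for the cyano member, 5.3 kcal/mol. The blind forecast of 2.5 kcal/mol for the gap by which the difluoromethyl member would lie below the other, both barriers taken in electronic energy above the separated molecules at ωB97M-V/def2-TZVP//B3LYP-D3(BJ)/def2-SVP in the gas phase, came out 1.6 kcal/mol too small, which counts as a hit. In the calculation, with the cyano group on C4 in place of the difluoromethyl group, the barrier in electronic energy above the separated molecules at ωB97M-V/def2-TZVP//B3LYP-D3(BJ)/def2-SVP in the gas phase of the cyano member lies 4.1 kcal/mol above that of the difluoromethyl member.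

The bond orders are of Wiberg's kind, in the IAO basis and the charges are IAO charges, at B3LYP-D3(BJ)/def2-SVP. The transition state is early in both members. C2 stands beside C4, and at this atom the share of its change in bond order that C2-C5 has made at the transition state of the cyano member, 26%, is larger than that at the transition state of the difluoromethyl member, 14%. The new partner of boron is O8, and the share of its change in bond order that B9-O8 has made at the transition state of the difluoromethyl member, 46%, is smaller than that at the transition state of the cyano member, 52%. For the bond that breaks, O3-B9 has made 26% of its change in bond order at the transition state of the difluoromethyl member, and O3-B9 has made 31% of its change in bond order at the transition state of the cyano member. Within the difluoromethyl member, at the transition state of the difluoromethyl member, B9-O8 is further along than C2-C5, and at the transition state of the difluoromethyl member, O3-B9 is less advanced than B9-O8. Within the cyano member, at the transition state of the cyano member, B9-O8 is further along than C2-C5, and at the transition state of the cyano member, B9-O8 is further along than O3-B9. On the formaldehyde atoms, the charge on C5 at the transition state of the cyano member, 0.10 e, is more negative than that at the transition state of the difluoromethyl member, 0.13 e, and the charge on O8 at the transition state of the difluoromethyl member, -0.24 e, is more positive than that at the transition state of the cyano member, -0.27 e. On the oxygen that starts out bound to boron, the charge on O3 at the transition state of the difluoromethyl member, -0.37 e, is more negative than that at the transition state of the cyano member, -0.34 e, and the two members are about the same in the charge on C2 and the charge on B9, all at the transition state. For the whole step, the reaction energy in electronic energy between the separate, relaxed molecules of the two sides at ωB97M-V/def2-TZVP//B3LYP-D3(BJ)/def2-SVP in the gas phase for the difluoromethyl member, -32.6 kcal/mol, is lower than that for the cyano member, -28.5 kcal/mol.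

Does the barrier go along with the share of its change in bond order that C2-C5 has made at the transition state?

In this pair the lower barrier in electronic energy above the separated molecules at ωB97M-V/def2-TZVP//B3LYP-D3(BJ)/def2-SVP in the gas phase goes with the smaller share of its change in bond order that C2-C5 has made at the transition state.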